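`CO[B:4](OC)[C@H:7]1[CH:3]=[CH:5][CH:6]=[C:9]1c1ccncc1>>CO[B:4](OC)[C@@:9]1(c2ccncc2)[CH:7]=[CH:3][CH:5]=[CH:6]1`

`CO[B:4](OC)[C@H:7]1[CH:3]=[CH:5][CH:6]=[C:9]1Cl>>CO[B:4](OC)[C@@:9]1(Cl)[CH:7]=[CH:3][CH:5]=[CH:6]1`

The two reactions drawn here belong to one class: read from left to right, each is a [1,5]-sigmatropic shift of a boryl group around a cyclopentadiene ring.

One substituent on one ring carbon separates the two drawings: C9 carries a 4-pyridyl ring in the 4-pyridyl member and a chlorine atom in the chloro member. The rest of the two reactants is the same. Each is a cyclopentadiene, a five-membered carbon ring with two double bonds. Going round the ring, the atoms are C7, C3, C5, C6 and C9, and C9 closes back onto C7. C7 is the saturated ring carbon; it holds one hydrogen and the boryl group, a boron atom, B4, with two methoxy groups. The ring double bonds of the reactant are C3-C5 and C6-C9. The 4-pyridyl ring is attached through the carbon opposite its nitrogen.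

In both reactions, B4-C9 forms and B4-C7 breaks. C7-C3 rises to a double bond and C6-C5 rises to a double bond, while C9-C6 drops to a single bond and C5-C3 drops to a single bond. The group that differs sits directly on a reacting atom: C9, the carbon that receives the boron, and it stays bonded there. Each product is again a cyclopentadiene, now with C9 as its saturated carbon, holding the boryl group and the 4-pyridyl ring or the chlorine atom, while C7 keeps its hydrogen.

Each structure is the one optimised in the gas phase, and the solvent model is laid on it by a single point; the barriers are told in electronic energy, all of them at B3LYP-D3(BJ)/def2-SVP; a gap is called only where it is larger than 1.0 kcal/mol; either member's barrier starts from the reactant at its lowest located minimum. In the gas phase, the 4-pyridyl member has a barrier of 21.9 kcal/mol and the chloro member one of 20.3 kcal/mol; the gap is 1.6 kcal/mol, and the lower barrier is the chloro member's. The 4-pyridyl member's barrier stands at 21.1 kcal/mol and the chloro member's at 20.5 kcal/mol in a conductor-like polarizable continuum model of acetonitrile; the gap, 0.6 kcal/mol, is too close to call. The barriers move by -0.8 kcal/mol for the 4-pyridyl member and by +0.2 kcal/mol for the chloro member between the gas phase and the conductor-like model of acetonitrile; the chloro member's barrier less the 4-pyridyl member's makes a gap of -1.6 kcal/mol before the change and of -0.6 kcal/mol after, a move of 1.0 kcal/mol. Among 71 counted pairs that 53 reactions of the class form, the median size of a barrier's move is 0.1 kcal/mol, that of a gap's move 0.2 kcal/mol; 0.9 kcal/mol or less holds for eight of ten gaps; counted over the 45 pairs whose gap is called in the gas phase: the same order in the conductor-like model of acetonitrile in 30, the other order in none, too close to call in 15; this pair is among those counted. With a further pair of the class in view, the estimate of the gap in the conductor-like model of acetonitrile is the gap in the gas phase, to within 0.9 kcal/mol in eight cases of ten; against a gap's 0.2 kcal/mol, a barrier's own median move is 0.1 kcal/mol: no more; what is counted is how the change of medium carries through a pair, not the error of the continuum model. With 1.0 kcal/mol, the move of this pair's gap lies beyond the 0.9 kcal/mol that eight of ten keep; and the order that is called in the gas phase cannot be called in the conductor-like model of acetonitrile.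

How often such an estimate holds was counted on some computed cases of the class; for further cases it may hold less often.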